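In the step `CC(C)/[CH:7]=[S+:4]/[O-:2].C[C:5](C(F)F)=[CH2:9]>>CC(C)[C@H:7]1[S:4][O:2][CH2:9][C@:5]1(C)C(F)F`, two new bonds have to be made, C7-C5 and O2-C9. In the same step C7-S4 drops to a single bond and C5-C9 drops to a single bond. As drawn, from left to right, this step is a 1,3-dipolar cycloaddition of a sulfine (a thiocarbonyl oxide) to an alkene.

Read from the drawing, C7 carries an isopropyl group and one hydrogen, S4 bears the formal positive charge and O2 the formal negative one. C5 holds a methyl group and a difluoromethyl group, and C9 is the methylene end. The product is a ring of five atoms, running C7, S4, O2, C9, C5 and back to C7. The transition state is endo, and its reacting atoms form a ring of five atoms. Endo and exo go by the alkene's methyl group here, and not by its difluoromethyl group.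

How high does this saddle point stand, and what does "the barrier" refer to when one structure can be quoted in several kinds of energy? How far does each kind move the number, and in which direction? What does the standard state do to it?

Throughout, energies are given in electronic energy at ωB97M-V/def2-TZVP//B3LYP-D3(BJ)/def2-SVP in the gas phase, unless something else is named, and a barrier is counted from the separated molecules. The bare figure comes first: the calculation places the saddle point at a 22.0 kcal/mol barrier in electronic energy above the separated molecules at ωB97M-V/def2-TZVP//B3LYP-D3(BJ)/def2-SVP in the gas phase.

Zero-point energy is the next term to enter, and the saddle point then stands at a 23.4 kcal/mol barrier in electronic energy with zero-point energy above the separated molecules at ωB97M-V/def2-TZVP//B3LYP-D3(BJ)/def2-SVP in the gas phase. As a shift, going from electronic energy to electronic energy with zero-point energy at B3LYP-D3(BJ)/def2-SVP in the gas phase raises the barrier, counted from the separated molecules, by 1.4 kcal/mol.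

The enthalpy of activation is the difference in enthalpy between the saddle point and the separated molecules, the electronic difference taken with zero-point and thermal terms at constant pressure. For this quantity the saddle point lies at a 22.8 kcal/mol barrier in enthalpy above the separated molecules at ωB97M-V/def2-TZVP//B3LYP-D3(BJ)/def2-SVP in the gas phase. Going from electronic energy to enthalpy at B3LYP-D3(BJ)/def2-SVP in the gas phase moves the barrier, counted from the separated molecules, by 0.8 kcal/mol, which counts as about the same.

Free energy is the next kind, and the calculation reports a 37.0 kcal/mol barrier in free energy (harmonic, 1 atm) above the separated molecules at ωB97M-V/def2-TZVP//B3LYP-D3(BJ)/def2-SVP in the gas phase. Put as a shift, going from electronic energy to free energy (harmonic, 1 atm) at B3LYP-D3(BJ)/def2-SVP in the gas phase raises the barrier, counted from the separated molecules, by 15.0 kcal/mol.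

What of the low modes? Their treatment after Grimme leaves the saddle point at a 37.6 kcal/mol barrier in free energy (low modes after Grimme, 1 atm) above the separated molecules at ωB97M-V/def2-TZVP//B3LYP-D3(BJ)/def2-SVP in the gas phase. Going from electronic energy to free energy (low modes after Grimme, 1 atm) at B3LYP-D3(BJ)/def2-SVP in the gas phase raises the barrier, counted from the separated molecules, by 15.6 kcal/mol.

What remains is the standard state. Going to the molar standard state with harmonic modes gives a 35.1 kcal/mol barrier in free energy (harmonic, 1 M) above the separated molecules at ωB97M-V/def2-TZVP//B3LYP-D3(BJ)/def2-SVP in the gas phase. Going from electronic energy to free energy (harmonic, 1 M) at B3LYP-D3(BJ)/def2-SVP in the gas phase raises the barrier, counted from the separated molecules, by 13.1 kcal/mol. With the low modes after Grimme, the same standard state gives a 35.7 kcal/mol barrier in free energy (low modes after Grimme, 1 M) above the separated molecules at ωB97M-V/def2-TZVP//B3LYP-D3(BJ)/def2-SVP in the gas phase. Going from electronic energy to free energy (low modes after Grimme, 1 M) at B3LYP-D3(BJ)/def2-SVP in the gas phase raises the barrier, counted from the separated molecules, by 13.7 kcal/mol.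

Where does the step lead? The step ends at a -26.4 kcal/mol reaction energy in electronic energy between the minima at the two ends of the path at ωB97M-V/def2-TZVP//B3LYP-D3(BJ)/def2-SVP in the gas phase. The calculation also shows a -31.3 kcal/mol reaction energy in electronic energy between the minima at the two ends of the path at B3LYP-D3(BJ)/def2-SVP in the gas phase.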